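`C[O:3][CH2:7][CH:8](N)[N:9](C)N`

The bonds of this step change in a ring of four reacting atoms at the saddle point, C7, C8, N9 and O3, on the way through the reaction `C[O:3][CH2:7][CH:8](N)[N:9](C)N>>C[O:3][CH:8](N)[CH2:7][N:9](C)N`. A class here gathers steps in which the same bonds change; in this step a carbon-nitrogen bond forms, a carbon-oxygen bond forms, a carbon-nitrogen bond breaks and a carbon-oxygen bond breaks; its fellow members are steps that start from one molecule, from two public data sets, recomputed here. Of a structure only the changing bonds, and which of them have an atom in common, decide on membership; 9 non-hydrogen atoms is the largest member's size.

The reactant is a neutral open-chain molecule, drawn with single bonds alone, and its backbone holds two carbon atoms. C7 is a methylene carbon joined to C8 and to O3. O3 is the oxygen of a methoxy group, with a methyl group as its other neighbour. C8 bears one hydrogen and two nitrogen atoms: that of a primary amino group, and N9. N9 has no hydrogen: besides C8 it bears a methyl group and an amino group, whose nitrogen is bonded directly to N9. Along the chain the four reacting atoms stand in the order O3, C7, C8, N9, with oxygen at one end and nitrogen at the other.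

In the step, C7-O3 breaks and C8-N9 breaks. C8-O3 forms and C7-N9 forms. In the product, the methoxy oxygen sits on C8, which keeps its hydrogen and primary amino group, and the methylene carbon C7 bears N9 with its methyl and amino groups. The chain there runs O3, C8, C7, N9.

The two barriers told here count from the minimum at the reactant end of the path; in this class one molecule passes through the saddle point; all at B3LYP-D3(BJ)/def2-SVP, geometries and harmonic frequencies too, as an ideal gas at 298.15 K and 1 atm. Zero-point energy, thermal enthalpy and entropy all change on the way up; the first two changes, and minus the temperature times the third, make the electronic barrier a free energy of activation. This step's barrier goes from 76.8 kcal/mol in electronic energy to 70.8 kcal/mol in free energy: by -6.0 kcal/mol. Among 104 steps of this class the correction runs from -5.5 kcal/mol to -2.4 kcal/mol in four cases of five, with -4.1 kcal/mol as its median; the step told here lies under that range. On a further step of the class take 4.1 kcal/mol off the electronic barrier and keep a margin of 1.7 kcal/mol: that held in at least four of five counted steps. Here: 72.7 kcal/mol with the median correction, 70.8 kcal/mol by the calculation: 1.9 kcal/mol apart, outside the margin.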